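`C[S:7]CC1OCCO1.C/C=C/[CH2:8][Br:3]`

I start with what is drawn. S7 has two carbon neighbours: a methyl group and a methylene group. That methylene is joined to a five-membered ring with two oxygens. C8 is a methylene too. It has Br3 on one side and a carbon-carbon double bond one atom along on the other. The whole step reads `C[S:7]CC1OCCO1.C/C=C/[CH2:8][Br:3]>>C/C=C/[CH2:8][S@@+:7](C)CC1OCCO1.[Br-:3]`. The step drawn here, read from left to right, is a bimolecular alkylation of a sulfide by an alkyl halide to a sulfonium salt. I fix the changes now: S7-C8 forms, C8-Br3 breaks. S7 is neutral on the left and carries the positive charge on the right, with three carbon neighbours. Br3 ends as an anion. The double bond stands on both sides of the arrow.

I take the forecaster's reasoning next, before any number. The forecaster reasoned that the double bond beside C8 should lower the barrier. It argued that a neutral sulfide would be only a moderate nucleophile, so the barrier should not be very low. The forecaster expected the breaking bond to run ahead of the forming bond, since bromide should leave easily from a carbon next to a double bond. The forecaster reasoned that the separated ions should lie above the neutral complex, so the transition state should come late. It expected a single stage through one transition state, with no intermediate.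

Now I need my conventions. The level is B3LYP-D3(BJ)/ma-def2-SVP (with p functions on hydrogen) in a conductor-like polarizable continuum model of acetonitrile and the energies are given in electronic energy, unless something else is named; a barrier is counted from the complex of the two partners; the geometries were optimised in that medium too. The charges are IAO charges and the bond orders are of Wiberg's kind, in the IAO basis.

I turn to S7-C8 and C8-Br3: at 25% of the stretch of the path in which the bonds change the electronic energy at B3LYP-D3(BJ)/ma-def2-SVP (with p functions on hydrogen) in a conductor-like polarizable continuum model of acetonitrile is 6.5 kcal/mol above the complex of the two partners, with S7-C8 at 2.99 Å (bond order 0.09), C8-Br3 at 2.40 Å (0.60).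

Where does the transition state lie? The transition state comes at 47% of the stretch of the path in which the bonds change. The blind forecast that the transition state would be late does not hold: the two forming and breaking bonds have made 45% of their change in bond order at the transition state, on average: by that measure (under 40% early, over 60% late) it is central; where it lies on the way, in per cent of the stretch, is another measure.

How high is the barrier? The calculation gives a 16.0 kcal/mol barrier in electronic energy above the complex of the two partners at ωB97M-V/def2-TZVP//B3LYP-D3(BJ)/ma-def2-SVP (with p functions on hydrogen) in a conductor-like polarizable continuum model of acetonitrile. Beside it stands an 8.3 kcal/mol barrier in electronic energy above the complex of the two partners at B3LYP-D3(BJ)/ma-def2-SVP (with p functions on hydrogen) in a conductor-like polarizable continuum model of acetonitrile. The blind forecast of 18.0 kcal/mol for the barrier in electronic energy above the complex of the two partners at B3LYP-D3(BJ)/ma-def2-SVP (with p functions on hydrogen) in a conductor-like polarizable continuum model of acetonitrile lies 9.7 kcal/mol over the calculated value.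

Do the two bonds change together or one after the other? The blind forecast that C8-Br3 would change before S7-C8 along the path holds: along the path C8-Br3 changes before S7-C8. I want the places on the stretch as well: C8-Br3 reaches half of its change at 36% of the stretch of the path in which the bonds change, and S7-C8 reaches half of its change at 68% of that stretch. I also check the saddle point itself: at the transition state, S7-C8 is less advanced than C8-Br3.

How many stages are there? The blind forecast that the path would run in one stage holds: the path runs in one stage.

Once more I read S7-C8 and C8-Br3: at 77% of the stretch of the path in which the bonds change the electronic energy at B3LYP-D3(BJ)/ma-def2-SVP (with p functions on hydrogen) in a conductor-like polarizable continuum model of acetonitrile is 5.3 kcal/mol above the complex of the two partners, with S7-C8 at 2.32 Å (bond order 0.57), C8-Br3 at 3.03 Å (0.09). At 77% of that stretch the path is not yet at its end: the energy there lies 13.7 kcal/mol above the minimum at the product end of the path. In the calculation the step carries a -8.4 kcal/mol reaction energy in electronic energy between the minima at the two ends of the path at B3LYP-D3(BJ)/ma-def2-SVP (with p functions on hydrogen) in a conductor-like polarizable continuum model of acetonitrile. At this level, and for the ion pair at the product end of the path, the blind forecast that the ions would lie above the neutral complex does not hold.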